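The groups on and next to the reacting atoms can be read straight off the drawn reaction, `Clc1ccc(/[CH:7]=[CH:6]\[CH2:5][SiH3:4])cc1>>Clc1ccc([C@@H:7]([SiH3:4])[CH:6]=[CH2:5])cc1`. The step drawn here, read from left to right, is a 1,3-silyl shift of an allylsilane.

On the left, Si4 is a silyl group carrying three hydrogens, and its one bond to carbon runs to C5. C5 is a methylene carbon with two hydrogens, joined to Si4 and to C6. C6 carries one hydrogen and stands in the middle of a three-carbon chain, with a double bond to C7. C7 carries one hydrogen and a benzene ring, and that ring has a chlorine at the position para to C7. The double bond is drawn with C5 and the ring on the same side. C5 and C7 are the two ends of the chain, so the silyl group and the ring start out on opposite ends.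

Four bonds change between these atoms. Si4-C7 forms, and Si4-C5 breaks. C5-C6 rises to a double bond, and C6-C7 drops to a single bond. Si4 keeps its three hydrogens, no hydrogen changes place, and no bond of the benzene ring or to chlorine changes.

New in the product are a terminal double bond, with C5 as its methylene end, and a carbon with four different groups: C7 now bears the silyl group, the ring, one hydrogen and C6. That centre is drawn with one defined configuration, and the reactant has no such centre.

Gas phase, electronic energies, barriers from the reactant at its lowest located minimum; the geometries come from B3LYP-D3(BJ)/def2-SVP. 46.6 kcal/mol at M06-2X/def2-TZVP, 48.4 kcal/mol at ωB97M-V/def2-TZVP: this step's barrier moves by +1.8 kcal/mol between the two. Over 138 steps of the class, computed alike, that change has a median of +1.5 kcal/mol; its middle eight tenths run from +1.1 kcal/mol to +2.0 kcal/mol: this step lies inside that span. For a next step of this class computed alike: add the class's median to the barrier at M06-2X/def2-TZVP and allow for 0.5 kcal/mol: in eight of ten or more of these steps the sum lay that near the barrier at ωB97M-V/def2-TZVP. For this step too the sum came within the allowance: 48.1 kcal/mol, 0.3 kcal/mol from its barrier at ωB97M-V/def2-TZVP; without the median added the miss is 1.8 kcal/mol; this step is itself among the 138 steps counted.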